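The forecaster had the drawn structures, the bonds that change, the level and the medium. It had no energy, length, bond order or charge from the calculation. The drawing is `CC/C(C)=[N:9]\[OH:3]>>CC[C+](C)[NH:9][O-:3]`.

What does the drawing settle? H3 is bonded to O3 on the left and to N9 on the right, and O3 and N9 are bonded to each other on both sides. N9-H3 forms and O3-H3 breaks. The carbon that carries the ethyl and methyl groups is doubly bonded to N9 on the left. On the right it has a single bond to N9 and a formal positive charge, and O3 has a formal negative charge.

How hard should this short hop be? The forecaster pictured H3 bridging two directly bonded atoms. It reasoned that this three-centre arrangement would force a very acute angle at the hydrogen and poor overlap with both ends. The forecaster concluded that such a shift should be costly whatever the energy of the product.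

Where on the path should the saddle point stand? The forecaster reasoned that an uphill step should move it somewhat toward the product. It argued that both partial bonds in a three-centre migration should be stretched and alike. H3 was expected to lie roughly midway between the two heteroatoms. The forecaster expected the partial bond to nitrogen to be a little longer than the partial bond to oxygen. It judged that this equal stretching should outweigh the pull toward the product, and that the position should be central.

So much for the structures alone; the energy comes first among the results. Energies are given in electronic energy at M06-2X/def2-TZVP//B3LYP-D3(BJ)/def2-SVP in the gas phase, unless something else is named, and a barrier is counted from the minimum at the reactant end of the path. The calculation finds a 55.8 kcal/mol barrier in electronic energy above the minimum at the reactant end of the path at M06-2X/def2-TZVP//B3LYP-D3(BJ)/def2-SVP in the gas phase. The blind forecast of 58.0 kcal/mol for the barrier in electronic energy above the minimum at the reactant end of the path at M06-2X/def2-TZVP//B3LYP-D3(BJ)/def2-SVP in the gas phase came out 2.2 kcal/mol too high. For the step as a whole there is a reaction energy of 11.5 kcal/mol in electronic energy between the minima at the two ends of the path at M06-2X/def2-TZVP//B3LYP-D3(BJ)/def2-SVP in the gas phase. As for the shape of the climb, the path runs in one stage.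

Where does the hydrogen stand at the top of that climb? On the oxygen side, the optimised structures have O3-H3 at 0.97 Å at the reactant end of the path, and then O3-H3 at 1.29 Å at the transition state. The forecast of 1.22 Å for O3-H3 came out 0.07 Å too short, which counts as a hit.

The nitrogen side is the next question. The computed geometry has N9-H3 at 1.13 Å. The forecast of 1.28 Å for N9-H3 came out 0.15 Å too long. The finished bond measures N9-H3 at 1.04 Å at the product end of the path.

The last question is where the saddle point stands on the path, and that takes the electrons into account. Bond orders are Wiberg bond orders in the IAO basis and charges are IAO charges, at B3LYP-D3(BJ)/def2-SVP. The oxygen atom carries O3 with a charge of -0.43 e at the reactant end of the path, and then O3 with a charge of -0.56 e at the transition state. The nitrogen atom has N9 with a charge of -0.14 e at the reactant end of the path, and then N9 with a charge of -0.06 e at the transition state. The migrating atom has H3 with a charge of 0.37 e at the reactant end of the path, and then H3 with a charge of 0.39 e at the transition state.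

The two bonds themselves come now, with N9-H3 with a bond order of 0.55 and O3-H3 with a bond order of 0.28. N9-H3 has made 65% of its change in bond order, and O3-H3 has made 73% of its change in bond order. On average the two forming and breaking bonds stand at 69% of their change in bond order, with a synchronicity of 0.94 at the transition state. The blind forecast that the transition state would be central does not hold: this is a late transition state.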